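What changes in this step, bond by bond, and what margin do I keep on a number for a further step of its class?

Start with the drawing, `c1ccc([N-:6][N+:9]#[C:4]C2CC2)cc1.FC(F)(F)[C:2]#[N:1]>>FC(F)(F)[c:2]1[n:6](-c2ccccc2)[n:9][c:4](C2CC2)[n:1]1`, and with what sits at the reacting atoms: a phenyl group on N6, a cyclopropyl group on C4 and a trifluoromethyl group on C2, while N9 and N1 carry no substituent.

As drawn, from left to right, this step is a 1,3-dipolar cycloaddition of a nitrile imine to a cyano group.

The nitrile imine is `[C:4](#[N+:9][N-:6]c1ccccc1)C1CC1`. Its three reacting atoms run from C4 through N9 to N6: C4 is triply bonded to N9, N9 bears a formal positive charge and N6 bears a formal negative charge. Its partner is `[N:1]#[C:2]C(F)(F)F`, trifluoroacetonitrile, in which C2 is triply bonded to N1. The product is `FC(F)(F)c1nc(C2CC2)nn1-c1ccccc1`, a neutral triazole with a five-membered ring.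

Two bonds form. C4-N1 joins the carbon end of the nitrile imine to the nitrogen of the cyano group, and N6-C2 joins the phenyl-bearing nitrogen to the cyano carbon. No bond breaks outright. In a drawing of the product with localised bonds, C4-N9 and N1-C2 are the two double bonds of the ring. N1 stands between the ring carbons C2 and C4, and the formal charges on N6 and N9 are gone.

A reaction energy is the difference between the separate, relaxed molecules of the two sides; the geometries come from B3LYP-D3(BJ)/def2-SVP and stay the same at both levels; the energies are electronic, in the gas phase.

From M06-2X/def2-TZVP to ωB97M-V/def2-TZVP this step's reaction energy goes from -86.1 kcal/mol to -89.8 kcal/mol; the shift is -3.7 kcal/mol.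

In this class, with 76 steps counted, the same change of level shifts the reaction energy by -2.8 kcal/mol in the median, by -3.8 kcal/mol to -1.9 kcal/mol in eight of ten; this step, not one of those counted, lies inside that span.

As to a further step of the class, the estimate of the reaction energy at ωB97M-V/def2-TZVP is the value at M06-2X/def2-TZVP less 2.8 kcal/mol; 1.0 kcal/mol is the margin (how far that span reaches from its median); the margin tells how well the one level can stand in for the other in this class, not how accurate either is.

This step by the rule: -86.1 kcal/mol less 2.8 kcal/mol comes to -88.9 kcal/mol, where ωB97M-V/def2-TZVP gives -89.8 kcal/mol, 0.9 kcal/mol away, inside the margin; without the median shift the two values lie 3.7 kcal/mol apart.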